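Draw the two molecules side by side and the step reads `[c:7]1([n:11][n:6][c:2]([n:4][n:8]1)C)-c1ccc(cc1)C(NCC(NCC(N)=O)=O)=O.C1C[C@@H]2[CH:5]=[CH:10][C@H]1C2>>C(CNC(CNC(=O)c1ccc(cc1)[C@@:7]12[N:8]=[N:4][C@@:2](C)([N:6]=[N:11]1)[C@H:10]1[C@H]3C[C@H](CC3)[C@H:5]12)=O)(N)=O`. The substrate is a six-membered ring of four nitrogens and two carbons. C2 carries a methyl group, and C7 carries a benzene ring with an amide tail at its para position. C5 and C10 are the two alkene carbons of the norbornene. In the product C7-C5 and C2-C10 form as new bonds, C5-C10 drops to a single bond, and N4-N8 and N11-N6 rise to double bonds. As drawn, the step is a cycloaddition of an alkene to a tetrazine, as far as the bicycle that still holds nitrogen.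

The forecaster had the drawings, the changing bonds, the method and what was asked, but no number. The forecaster reasoned that the ring nitrogens would make the ring's empty orbital large at C2 and C7. It reasoned that the norbornene's filled orbital would sit high and that its double bond would bend easily. It judged that attraction between the partners would offset the cost of distorting them. It guessed one figure for the barrier. It expected the forming bonds to be long at the saddle point. The forecaster reasoned that the methyl group would lose no conjugation when C2 bent. It argued that bending C7 would cost overlap with the aryl ring and would bring the aryl ortho hydrogens closer to the norbornene. It thought the aryl group would also make C7 more electrophilic. The forecaster concluded that the two lengths should differ slightly, with C2-C10 the shorter and C7-C5 the longer.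

OrbMol v2 (a neural network potential) gave energies and geometries. The potential was built to copy ωB97M-V/def2-TZVPD. Energies and geometries both include a correction from a small network trained on similar steps at the potential's target DFT level. Gas-phase electronic energy is meant, measured from the separate molecules. The calculation puts the step at a barrier that comes to 8.4 kcal/mol. The blind guess of 8.0 kcal/mol for the barrier lay 0.4 kcal/mol too low. For the step as a whole there is a reaction energy of -29.0 kcal/mol between the isolated, relaxed molecules of both sides. The path was traced from a single initial conformer.

Now the bonds themselves. GFN2-xTB yielded charges and Wiberg bond orders. Around C7 the ring shows N8-C7 with a bond order of 1.22 at the transition state and C7-N11 with a bond order of 1.26. Around C2 the picture has C2-N4 with a bond order of 1.22 and C2-N6 with a bond order of 1.25. The nitrogen pairs stand at N4-N8 with a bond order of 1.56 and N11-N6 with a bond order of 1.51. On the norbornene side stands C5-C10 with a bond order of 1.52. The contacts between the partners show C7-C5 with a bond order of 0.26 and C2-C10 with a bond order of 0.30. The substrate has taken up electron density at the saddle point, and the norbornene has given up electron density at the transition state.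

The product has C7-C5 at 1.55 Å at the path's product end and a C2-C10 distance of 1.55 Å at the path's end. On the aryl side, the transition state shows C7-C5 at 2.20 Å at the transition state. The forecast of 2.28 Å for C7-C5 lay 0.08 Å too long. On the methyl side, the transition state has C2-C10 of length 2.15 Å at the saddle point. The forecast of 2.23 Å for C2-C10 proved 0.08 Å too long.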